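`C[C:4]#[N+:8][S-:3].CC/[CH:2]=[CH:1]/C=O>>CC[C@H:2]1[S:3][N:8]=[C:4](C)[C@@H:1]1C=O`

`C[C:4]#[N+:8][S-:3].CO/[CH:2]=[CH:1]/C=O>>CO[C@H:2]1[S:3][N:8]=[C:4](C)[C@@H:1]1C=O`

Each of the two reactions drawn here, read from left to right, is a 1,3-dipolar cycloaddition of a nitrile sulfide to an alkene.

The single change between the two structures is the group on C2: the ethyl member carries an ethyl group there, bonded through carbon, and the methoxy member carries a methoxy group, bonded through oxygen. Everything else in the two drawings is the same. The nitrile sulfide is common to both members: C4 carries a methyl group and is triple-bonded to N8, which bears a positive charge and is bonded to S3, which bears a negative charge. The other partner is an alkene with the double bond C1-C2; C1 carries an aldehyde group, and C2 carries the changed group. In both members, two bonds form: C4-C1 and S3-C2. C1-C2 drops to a single bond, and C4-N8 goes from a triple bond to a double bond as drawn. The changed group stands directly on C2, an atom that gains a bond. Each product is a neutral five-membered ring of one sulfur, one nitrogen and three carbons, with the sulfur still bonded to the nitrogen. In that ring, C4 keeps its methyl group, C1 its aldehyde group, and C2 its ethyl or methoxy group.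

Every barrier below is an electronic energy in the gas phase; each structure is the one optimised at B3LYP-D3(BJ)/def2-SVP, whatever the level of its energy; the two barriers have the same kind of zero: the separated molecules; a gap is called only where it is larger than 1.0 kcal/mol.

At M06-2X/def2-TZVP the calculation gives 5.9 kcal/mol for the ethyl member and 8.1 kcal/mol for the methoxy member; the gap is 2.2 kcal/mol, and the lower barrier is the ethyl member's.

At ωB97M-V/def2-TZVP, the ethyl member has a barrier of 4.4 kcal/mol and the methoxy member one of 6.4 kcal/mol, a gap of 2.0 kcal/mol with the ethyl member as the lower.

The barriers move by -1.5 kcal/mol for the ethyl member and by -1.7 kcal/mol for the methoxy member between M06-2X/def2-TZVP and ωB97M-V/def2-TZVP; with its sign, as the methoxy member's barrier less the ethyl member's, the gap reads +2.2 kcal/mol and then +2.0 kcal/mol: a move of 0.2 kcal/mol.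

For the 1,039 pairs counted in this class, which 586 reactions make up, 1.3 kcal/mol is the median size of a barrier's move and 0.3 kcal/mol that of a gap's; eight of ten gaps move by 0.5 kcal/mol or less; of the 696 pairs whose gap is called at M06-2X/def2-TZVP, the order at ωB97M-V/def2-TZVP is the same in 641, the reverse in none and too close to call in 55; the count takes in this pair too.

When a further pair of the class is taken up, the gap at ωB97M-V/def2-TZVP is estimated as the gap at M06-2X/def2-TZVP, plus or minus 0.5 kcal/mol in eight cases of ten; against a gap's 0.3 kcal/mol, a barrier's own median move is 1.3 kcal/mol: twice as much or more; what is counted is what the change of level does to a pair's gap, not the error of either level.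

Here the gap moves by 0.2 kcal/mol, which is within the allowance of 0.5 kcal/mol; the order of the two holds, with the ethyl member the lower at M06-2X/def2-TZVP as at ωB97M-V/def2-TZVP.

How often such an estimate holds was counted on some computed cases of the class; for further cases it may hold less often.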